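`Fc1ccccc1[C:8]#[N+:9][O-:1].CC(=O)[C:3]#[CH:7]`

Start at the drawing. C8 carries a phenyl ring with a fluorine on the carbon next to the point of attachment, and it is bonded to N9, which carries O1. On the other molecule, C3 carries an acetyl group and C7 carries a hydrogen, with a triple bond between them. The whole step is `Fc1ccccc1[C:8]#[N+:9][O-:1].CC(=O)[C:3]#[CH:7]>>CC(=O)[c:3]1[c:8](-c2ccccc2F)[n:9][o:1][cH:7]1`. C8-C3 and O1-C7 are the two new bonds, and a ring of five atoms closes.

As drawn, from left to right, this step is a 1,3-dipolar cycloaddition of a nitrile oxide to an alkyne.

The forecaster reasoned that the acetyl group on C3 would lower the alkyne's empty orbital. It judged that O1 reaching C7 would be the slightly less favoured orientation, with a barrier a little above that of the other one. The forecaster expected the aryl group on C8 to slow the step a little. It reasoned that the open end at C7 would help the oxygen approach. For the reaction energy the forecaster expected a strongly exothermic step, since two pi bonds would turn into two sigma bonds and the new ring would bring extra stabilisation.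

Now for the numbers. The setting, unless another is named: electronic energy, ωB97M-V/def2-TZVP//B3LYP-D3(BJ)/def2-SVP, the gas phase, with a barrier measured from the separated molecules. The climb to the transition state comes to a barrier of 9.8 kcal/mol in electronic energy above the separated molecules at ωB97M-V/def2-TZVP//B3LYP-D3(BJ)/def2-SVP in the gas phase. The blind forecast of 13.0 kcal/mol for the barrier in electronic energy above the separated molecules at ωB97M-V/def2-TZVP//B3LYP-D3(BJ)/def2-SVP in the gas phase lies 3.2 kcal/mol over the calculated value.

With zero-point energy included, the figure is a barrier of 10.5 kcal/mol in electronic energy with zero-point energy above the separated molecules at ωB97M-V/def2-TZVP//B3LYP-D3(BJ)/def2-SVP in the gas phase. Enthalpy gives a barrier of 10.2 kcal/mol in enthalpy above the separated molecules at ωB97M-V/def2-TZVP//B3LYP-D3(BJ)/def2-SVP in the gas phase. Harmonic free energy gives a barrier of 23.1 kcal/mol in free energy (harmonic, 1 atm) above the separated molecules at ωB97M-V/def2-TZVP//B3LYP-D3(BJ)/def2-SVP in the gas phase. The treatment of low modes after Grimme gives each vibration an entropy between that of a harmonic oscillator and that of a free rotor, closer to the rotor the softer the vibration, while zero-point energy and enthalpy stay harmonic. With that treatment the calculation arrives at a barrier of 24.1 kcal/mol in free energy (low modes after Grimme, 1 atm) above the separated molecules at ωB97M-V/def2-TZVP//B3LYP-D3(BJ)/def2-SVP in the gas phase. Changing the standard state gives a barrier of 21.2 kcal/mol in free energy (harmonic, 1 M) above the separated molecules at ωB97M-V/def2-TZVP//B3LYP-D3(BJ)/def2-SVP in the gas phase for the harmonic case and a barrier of 22.2 kcal/mol in free energy (low modes after Grimme, 1 M) above the separated molecules at ωB97M-V/def2-TZVP//B3LYP-D3(BJ)/def2-SVP in the gas phase for the Grimme case.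

A chemist can also start the count at the complex that the two molecules form. That start gives a barrier of 15.5 kcal/mol in electronic energy above the complex of the two partners at ωB97M-V/def2-TZVP//B3LYP-D3(BJ)/def2-SVP in the gas phase. For the low-mode free energy it gives a barrier of 16.8 kcal/mol in free energy (low modes after Grimme, 1 atm) above the complex of the two partners at ωB97M-V/def2-TZVP//B3LYP-D3(BJ)/def2-SVP in the gas phase. Counted from the complex of the two partners the barrier in electronic energy at B3LYP-D3(BJ)/def2-SVP in the gas phase is 8.1 kcal/mol higher than counted from the separated molecules. One caution: in a basis of this size each partner borrows the other's basis functions once the two are close, which lowers the complex and the transition state by a few kcal/mol against the separated molecules (basis-set superposition).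

The step ends in the ring `CC(=O)c1conc1-c1ccccc1F`. The calculation has a -81.0 kcal/mol reaction energy in electronic energy between the minima at the two ends of the path at ωB97M-V/def2-TZVP//B3LYP-D3(BJ)/def2-SVP in the gas phase. The geometry method shows a -74.8 kcal/mol reaction energy in electronic energy between the minima at the two ends of the path at B3LYP-D3(BJ)/def2-SVP in the gas phase. The two sides show a -87.0 kcal/mol reaction energy in electronic energy between the separate, relaxed molecules of the two sides at ωB97M-V/def2-TZVP//B3LYP-D3(BJ)/def2-SVP in the gas phase. The blind forecast of -66.0 kcal/mol for the reaction energy in electronic energy between the separate, relaxed molecules of the two sides at ωB97M-V/def2-TZVP//B3LYP-D3(BJ)/def2-SVP in the gas phase lies 21.0 kcal/mol over the calculated value.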